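At the reactant end of the path stand two separate molecules, the nitrile sulfide `[CH:3]#[N+:9][S-:1]` and the imine `C/[N:7]=[CH:2]/CC(F)F`. In the first, C3 carries one hydrogen and a triple bond to N9. N9 bears a formal positive charge and is bonded to S1, which bears a formal negative charge, so C3 and S1 are the two ends of a three-atom chain. In the second, N7 carries a methyl group and a double bond to C2. C2 carries one hydrogen and a methylene group, and that methylene group is capped by a difluoromethyl group. The change as drawn is `[CH:3]#[N+:9][S-:1].C/[N:7]=[CH:2]/CC(F)F>>C[N:7]1[CH:3]=[N:9][S:1][C@H:2]1CC(F)F`. Two bonds form, C3-N7 and S1-C2, so the ends of the chain attach to the two atoms of the imine double bond. The product `C[N:7]1[CH:3]=[N:9][S:1][C@H:2]1CC(F)F` holds a five-membered ring. In that drawing C3-N9 is a double bond, N7-C2 drops to a single bond, the formal charges on N9 and S1 are gone, and C2 bears four different groups.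

The step drawn here, read from left to right, is a 1,3-dipolar cycloaddition of a nitrile sulfide to an imine. Here the level is B3LYP-D3(BJ)/def2-SVP in the gas phase, energies are told in electronic energy and a barrier is measured from the complex of the two partners, save where something else is named. Charges are IAO charges and bond orders are Wiberg bond orders in the IAO basis.

Where does the transition state lie? The transition state is reached at 20% of the stretch of the path in which the bonds change. How far have the bond changes come there? Judged by how far the bond changes have come at the transition state, 20% on average (under 40% early, over 60% late), the transition state is early; the per cent of the stretch says where it lies on the way, which is another measure. The atoms to look at there are C3 and N7 for one new bond, S1 and C2 for the other. At 20% of the stretch of the path in which the bonds change, the electronic energy at B3LYP-D3(BJ)/def2-SVP in the gas phase is 7.0 kcal/mol above the complex of the two partners, with C3-N7 at 2.11 Å (bond order 0.28), S1-C2 at 2.92 Å (0.17). How high is the barrier? The calculation gives a 7.0 kcal/mol barrier above the complex of the two partners, in electronic energy at B3LYP-D3(BJ)/def2-SVP in the gas phase. Beside it stands a 9.1 kcal/mol barrier above the complex of the two partners, in electronic energy at ωB97M-V/def2-TZVP//B3LYP-D3(BJ)/def2-SVP in the gas phase. The path has a single stage.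

Where on the stretch does the change in C3-N7 reach its midpoint? C3-N7 is half changed at 32% of the stretch of the path in which the bonds change. And the change in S1-C2? S1-C2 is half changed at 48% of that stretch. The atoms to read once more are the same four, C3 and N7, then S1 and C2. At 100% of the stretch of the path in which the bonds change, the electronic energy at B3LYP-D3(BJ)/def2-SVP in the gas phase is 32.9 kcal/mol below the complex of the two partners, with C3-N7 at 1.42 Å (bond order 1.05), S1-C2 at 1.89 Å (0.92). From the point at 100% of that stretch the energy has 4.3 kcal/mol yet to fall to the minimum at the product end of the path. The step as drawn has a reaction energy that comes to -37.2 kcal/mol between the minima at the two ends of the path, in electronic energy at B3LYP-D3(BJ)/def2-SVP in the gas phase.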